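`FC(F)(F)[C:3]#[N+:4][S-:9].CO[C@@H](C)[CH:6]=[O:1]`

The bonds to be made are C3-C6 and S9-O1, in the reaction `FC(F)(F)[C:3]#[N+:4][S-:9].CO[C@@H](C)[CH:6]=[O:1]>>CO[C@@H](C)[C@@H:6]1[C:3](C(F)(F)F)=[N:4][S:9][O:1]1`. As drawn, from left to right, this step is a 1,3-dipolar cycloaddition of a nitrile sulfide to a carbonyl group. This way round is one of two ways in which these two partners could add; calculation alone does not settle which way such partners take in an experiment. The partner `FC(F)(F)[C:3]#[N+:4][S-:9]` is the nitrile sulfide: C3 carries the trifluoromethyl group and a triple bond to N4, which bears the formal positive charge and is bonded to S9, which bears the formal negative charge. The partner `CO[C@@H](C)[CH:6]=[O:1]` is an aldehyde: C6 carries one hydrogen and a double bond to O1, and its remaining neighbour is a stereogenic carbon bearing a methoxy group, a methyl group and a hydrogen. The product `CO[C@@H](C)[C@H:6]1[O:1][S:9][N:4]=[C:3]1C(F)(F)F` is a five-membered ring of two carbons, one nitrogen, one sulfur and one oxygen, and it has no formal charges. The ring order is C6, C3, N4, S9, O1. On the product side, no bond of the reactants is gone outright: C6-O1 drops to a single bond, and C3-N4, triple in the nitrile sulfide, is drawn double. C6 now has four neighbours, namely hydrogen, O1, C3 and the stereogenic carbon, and it is drawn as a new stereocentre. A reaction energy is the difference between the separate, relaxed molecules of the two sides; one set of geometries, optimised at B3LYP-D3(BJ)/def2-SVP, serves both levels; the energies are electronic, in the gas phase. This step's reaction energy is -27.2 kcal/mol at B3LYP-D3(BJ)/def2-SVP and -26.9 kcal/mol at B3LYP-D3(BJ)/def2-TZVP; the shift is +0.3 kcal/mol. Over 63 counted steps of this class, the median shift is +2.9 kcal/mol, with eight of ten between +2.2 kcal/mol and +3.5 kcal/mol; this step, not one of those counted, lies under that span. As to a further step of the class, its reaction energy at B3LYP-D3(BJ)/def2-SVP plus 2.9 kcal/mol stands for the one at B3LYP-D3(BJ)/def2-TZVP, give or take 0.7 kcal/mol, as far as that span reaches from the median; what the margin covers is the shift's spread among the counted steps, not the error of either level. This step by the rule: -27.2 kcal/mol plus 2.9 kcal/mol comes to -24.3 kcal/mol; the value computed at B3LYP-D3(BJ)/def2-TZVP is -26.9 kcal/mol; 2.6 kcal/mol apart, outside the margin. On the same geometries the more reliable ωB97M-V/def2-TZVP gives this step a reaction energy of -38.6 kcal/mol.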